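Start with what is drawn. The alkene `C[C:6](C)=[C:7](C)O` carries four groups on its double bond: C7 holds a methyl group and a hydroxyl group, and C6 holds two methyl groups. There is no hydrogen on either alkene carbon. The partner is `NN`, two nitrogens joined by a single bond, each with hydrogens to give. With labels the whole change reads `C[C:7](O)=[C:6](C)C.[NH2:4][NH2:2]>>C[CH:7](O)[CH:6](C)C.[H]/[N:4]=[N:2]\[H]`.

The bookkeeping is short. N2 hands H2 to C7, which means N2-H2 breaks and C7-H2 forms. N4 hands H4 to C6, which means N4-H4 breaks and C6-H4 forms. C7-C6 drops to a single bond, and N2-N4 rises to a double bond. What leaves is the saturated alcohol `C[CH:6](C)[CH:7](C)O` and the diazene `[H]/[N:4]=[N:2]\[H]`. At the saddle point the reacting atoms C7, H2, N2, N4, H4 and C6 form a ring of six atoms.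

Two things are open for anyone who wants to use such a hydrogen transfer. How high is the barrier? And how much does the answer depend on the level that is asked?

A word on conventions comes before any energy: unless something else is named, an energy here is an electronic energy at B3LYP-D3(BJ)/def2-SVP in the gas phase, and a barrier is counted from the separated molecules. The saddle point and the minima on both sides were optimised there, and every other level is a single point on those structures.

At the geometry's own level the calculation finds a barrier of 39.5 kcal/mol in electronic energy above the separated molecules at B3LYP-D3(BJ)/def2-SVP in the gas phase. The step as a whole has a reaction energy in electronic energy between the separate, relaxed molecules of the two sides at B3LYP-D3(BJ)/def2-SVP in the gas phase that comes to 7.7 kcal/mol.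

Next comes the same level with its dispersion term left out. It yields a barrier of 45.6 kcal/mol in electronic energy above the separated molecules at B3LYP/def2-SVP//B3LYP-D3(BJ)/def2-SVP in the gas phase. As for the shift, set against B3LYP-D3(BJ)/def2-SVP, B3LYP/def2-SVP//B3LYP-D3(BJ)/def2-SVP raises the barrier, counted from the separated molecules, by 6.1 kcal/mol, both in electronic energy in the gas phase. For the two sides of the step, the computed result is a reaction energy in electronic energy between the separate, relaxed molecules of the two sides at B3LYP/def2-SVP//B3LYP-D3(BJ)/def2-SVP in the gas phase that comes to 8.9 kcal/mol.

The third level differs in both its name and its basis set. Here the result is a barrier of 52.6 kcal/mol in electronic energy above the separated molecules at ωB97M-V/def2-TZVP//B3LYP-D3(BJ)/def2-SVP in the gas phase. The products come out with a reaction energy in electronic energy between the separate, relaxed molecules of the two sides at ωB97M-V/def2-TZVP//B3LYP-D3(BJ)/def2-SVP in the gas phase that comes to 6.9 kcal/mol. As for the shift at this third level, set against B3LYP-D3(BJ)/def2-SVP, ωB97M-V/def2-TZVP//B3LYP-D3(BJ)/def2-SVP raises the barrier, counted from the separated molecules, by 13.1 kcal/mol, both in electronic energy in the gas phase.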